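As drawn, `[CH2:5]=[CH:6][CH2:3][S@:2](=[O:9])c1ccc(C(=O)OC)cc1` and `[CH2:5]=[CH:6][CH2:3][S@:2](=[O:9])c1ccc([N+](=O)[O-])cc1` share everything around the reacting atoms. In both, S2 bears O9, the allyl chain through C3, and an aryl ring. That ring is 4-(methoxycarbonyl)phenyl in one member and 4-nitrophenyl in the other. The varied group stands on no reacting atom and next to none; it sits on the ring carbon opposite the one bonded to S2. In the step itself, C3-S2 breaks and C5-O9 forms, while C6-C3 rises to a double bond, and C5-C6 and S2-O9 each drop to a single bond. At the transition state the reacting atoms form a ring of five atoms.

What should a change so placed do to the barrier? The forecaster assumed that both groups would withdraw electrons and that the nitro group would withdraw more strongly. The forecaster reasoned that sulfur would become richer in electrons on the way to the product. It expected such a group to destabilise the reactant slightly more than the transition state, and it expected the barrier to fall a little with stronger withdrawal. The forecaster expected the two barriers to be essentially the same, with the nitro member marginally below the ester member.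

The level is ωB97M-V/def2-TZVP//B3LYP-D3(BJ)/def2-SVP in the gas phase and the energies are given in electronic energy, unless something else is named; a barrier is counted from the reactant at its lowest located minimum. On the two barriers, the blind forecast that the two barriers would come out about the same does not hold: the barrier in electronic energy above the reactant at its lowest located minimum at ωB97M-V/def2-TZVP//B3LYP-D3(BJ)/def2-SVP in the gas phase for the 4-nitrophenyl member, 22.7 kcal/mol, is lower than that for the 4-(methoxycarbonyl)phenyl member, 23.9 kcal/mol. The barrier in electronic energy above the reactant at its lowest located minimum at ωB97M-V/def2-TZVP//B3LYP-D3(BJ)/def2-SVP in the gas phase of the 4-nitrophenyl member lies 1.2 kcal/mol below that of the 4-(methoxycarbonyl)phenyl member. The blind forecast of 0.5 kcal/mol for the gap between the two barriers in electronic energy above the reactant at its lowest located minimum at ωB97M-V/def2-TZVP//B3LYP-D3(BJ)/def2-SVP in the gas phase came out 0.7 kcal/mol too small.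

The transition states come next. S2 carries the aryl ring. The next bond to ask about is C3-S2. C5-O9 closes at the other end of the allyl chain. The bond orders are of Wiberg's kind, in the IAO basis, at B3LYP-D3(BJ)/def2-SVP. At the transition state of the 4-(methoxycarbonyl)phenyl member, C3-S2 is further along than C5-O9, and C3-S2 is further along than C5-O9 at the transition state of the 4-nitrophenyl member. The two members are about the same in the mean share of their change in bond order that the two forming and breaking bonds have made, the share of its change in bond order that C5-O9 has made, the share of its change in bond order that C3-S2 has made and the synchronicity, all at the transition state. Along the path as a whole, the transition state is central in both members. Across the complete step, the reaction energy in electronic energy between the separate, relaxed molecules of the two sides at ωB97M-V/def2-TZVP//B3LYP-D3(BJ)/def2-SVP in the gas phase for the 4-(methoxycarbonyl)phenyl member, 0.0 kcal/mol, is higher than that for the 4-nitrophenyl member, -1.4 kcal/mol. The comparison closes with the method that supplied the geometries, where the barrier in electronic energy above the reactant at its lowest located minimum at B3LYP-D3(BJ)/def2-SVP in the gas phase for the 4-(methoxycarbonyl)phenyl member, 10.9 kcal/mol, and that for the 4-nitrophenyl member, 10.5 kcal/mol, are about the same. By experiment, the equilibrium between an allylic sulfoxide and its sulfenate usually lies on the side of the sulfoxide.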